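`CO[C:11]1=[C:3](C)[C@H:2]2[C:9](C)=[CH:8][C@@H:1]1[O:7][C:10]2=O>>CO[c:11]1[cH:1][cH:8][c:9](C)[cH:2][c:3]1C.O=[C:10]=[O:7]`

`CO[C:11]1=[C:3](C)[C@H:2]2[C:10](=O)[O:7][C@@H:1]1[CH:8]=[C:9]2C(F)(F)F>>O=[C:10]=[O:7].CO[c:11]1[cH:1][cH:8][c:9](C(F)(F)F)[cH:2][c:3]1C`

As drawn, from left to right, either reaction is a retro-Diels-Alder loss of carbon dioxide from the bicyclic adduct of a 2-pyrone and an alkyne.

One group separates the two structures: C9 carries a methyl group in the methyl member and a trifluoromethyl group in the trifluoromethyl member. The rest of the drawing is shared. Each starting molecule is a bicycle. Six carbons, C1, C11, C3, C2, C9 and C8, make up a six-membered ring, and C1 and C2 are the bridgeheads. Across that ring runs a two-atom ester bridge: O7 sits on C1, and C10, which carries a carbonyl oxygen, sits on C2. The ring has two double bonds, C3-C11 and C9-C8. C11 holds a methoxy group and C3 holds a methyl group. Two bonds break, C2-C10 and C1-O7, and no bond forms between atoms that start apart. O7-C10 rises to a double bond. The changed group sits next to a reacting atom: C9 is bonded directly to C2, which gives up its bond to C10, while C9 itself keeps all its neighbours. The bridge leaves as carbon dioxide, made of C10, O7 and the carbonyl oxygen. The six ring carbons remain as a benzene ring, with the methoxy group on C11, the methyl group on C3, and on C9 the group that names each member.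

Two barriers that lie 1.0 kcal/mol or less apart count as too close to call; either member's barrier starts from the reactant at its lowest located minimum; one set of geometries, from the gas phase, serves both media; all barriers here are electronic energies from one level, B3LYP-D3(BJ)/def2-SVP. In the gas phase the calculation gives 14.4 kcal/mol for the methyl member and 15.7 kcal/mol for the trifluoromethyl member, a gap of 1.3 kcal/mol with the methyl member as the lower. The barriers in a conductor-like polarizable continuum model of acetonitrile are 12.3 kcal/mol for the methyl member and 14.0 kcal/mol for the trifluoromethyl member; between the two lies a gap of 1.7 kcal/mol, the methyl member being the lower. The barriers move by -2.1 kcal/mol for the methyl member and by -1.7 kcal/mol for the trifluoromethyl member between the gas phase and the conductor-like model of acetonitrile; with its sign, as the trifluoromethyl member's barrier less the methyl member's, the gap reads +1.3 kcal/mol and then +1.7 kcal/mol: a move of 0.4 kcal/mol. Over 329 counted pairs, made of 247 reactions of this class, the same change of medium moves a barrier by 1.0 kcal/mol in the median and a pair's gap by 0.4 kcal/mol, sizes without sign; eight of ten gaps move by 0.7 kcal/mol or less; 129 of the pairs have a gap that is called in the gas phase: in the conductor-like model of acetonitrile the order is kept in 109 of these, turned round in none and too close to call in 20; this pair is one of those counted. Turning to a further pair of the class, carry the gap over from the gas phase to the conductor-like model of acetonitrile unchanged and allow 0.7 kcal/mol, which covers eight cases of ten; a barrier by itself moves by 1.0 kcal/mol in the median, at least twice as far as a gap (0.4 kcal/mol); these numbers leave aside how near the continuum model comes to the truth. With 0.4 kcal/mol, the move of this pair's gap lies within the allowance of 0.7 kcal/mol; the pair's order holds: the methyl member has the lower barrier in the gas phase and in the conductor-like model of acetonitrile.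

How often such an estimate holds was counted on some computed cases of the class; for further cases it may hold less often.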